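A dimethoxymethyl group at one end and a methylene end at the other frame the reacting chain in `COC(OC)[C:1]#[N+:4][N-:6][CH:3]=[CH2:5]>>COC(OC)[C:1]1=[N:4][N:6]=[CH:3][CH2:5]1`. The step drawn here, read from left to right, is a 1,5-electrocyclisation of an N-vinyl nitrile imine.

What does the reactant carry at each reacting atom? In `COC(OC)[C:1]#[N+:4][N-:6][CH:3]=[CH2:5]` the atoms C1, N4, N6, C3 and C5 make up an open chain of five atoms. C1 bears the dimethoxymethyl group, whose central carbon holds one hydrogen and two methoxy groups, and C1 itself bears no hydrogen. C1 is triple-bonded to N4, which carries the formal positive charge. N6 carries the formal negative charge and stands between N4 and C3. C3 bears one hydrogen and is double-bonded to C5, the end of the chain, which bears two hydrogens.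

Which bonds change? C1-C5 forms, joining the two ends of the chain. N6-C3 rises to a double bond. C3-C5 drops to a single bond. C1-N4 drops from a triple to a double bond. N6-N4 is drawn as a single bond on both sides. No bond of the dimethoxymethyl group stands among those that change.

What is new in the product? `COC(OC)[C:1]1=[N:4][N:6]=[CH:3][CH2:5]1` is a neutral five-membered ring, closed by the new C1-C5 bond. In it C1 still bears the dimethoxymethyl group, C3 its one hydrogen and C5 its two hydrogens, while N4 and N6 bear no hydrogen and no formal charge.

Barriers from the reactant at its lowest located minimum, in electronic energy, in the gas phase, on geometries optimised at B3LYP-D3(BJ)/def2-SVP. At B3LYP/def2-SVP this step's barrier is 18.2 kcal/mol, at B3LYP-D3(BJ)/def2-SVP 16.5 kcal/mol: a move by -1.7 kcal/mol. Eight of ten of the 100 steps of its class computed alike show a move between -2.0 kcal/mol and -0.7 kcal/mol, with a median of -1.5 kcal/mol: this step lies inside that span. Add the class's median to a barrier at B3LYP/def2-SVP: in eight of ten or more of these steps the sum lay within 0.8 kcal/mol of the barrier at B3LYP-D3(BJ)/def2-SVP; on a next step of the class allow for as much. On this step itself 18.2 kcal/mol with the median added gives 16.7 kcal/mol, 0.2 kcal/mol from the 16.5 kcal/mol at B3LYP-D3(BJ)/def2-SVP: within that allowance; with nothing added the two barriers lie 1.7 kcal/mol apart; this step is itself among the 100 steps counted.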